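`Fc1cc(F)cc(/[N:1]=[CH:7]/[CH:6]=[N+:2]=[N-:9])c1`

Look at the drawing, and read the chain from the ring end. A benzene ring with two fluorine atoms, each meta to N1, carries N1 directly, and N1 is the imine nitrogen, doubly bonded to C7. C7 bears one hydrogen and is joined to C6. C6 bears one hydrogen as well and is the carbon of the diazo group, with N2 next to it, formally positive, and N9 at the terminus, formally negative. The imine carbon C7 and the diazo carbon C6 are neighbours, so the imine and the diazo group are linked directly by C7-C6. Here is the reaction as drawn: `Fc1cc(F)cc(/[N:1]=[CH:7]/[CH:6]=[N+:2]=[N-:9])c1>>Fc1cc(F)cc(-[n:1]2[n:9][n:2][cH:6][cH:7]2)c1`. As drawn, from left to right, this step is a ring closure of an alpha-diazoimine to a 1,2,3-triazole.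

Now compare the two sides. Both hold the same atoms. The product has a five-membered ring of three nitrogen atoms and two carbon atoms, and it is drawn with no formal charges. Count along the chain from N1: C7, C6, N2 and then N9. The new bond that closes the ring is N1-N9, so the terminal nitrogen of the diazo group ends up bonded to the imine nitrogen. Walk around the ring and you meet N1, N9, N2, C6, C7 and then N1 again. The fluorinated ring stays on N1, and C6 and C7 each keep their hydrogen.

You need two conventions, and then we walk the path. What follows is electronic energy at B3LYP-D3(BJ)/def2-SVP in the gas phase wherever nothing else is named, with each barrier counted from the minimum at the reactant end of the path. The bond orders are of Wiberg's kind, in the IAO basis and the charges are IAO charges.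

Put your finger on N1 and N9: at 25% of the stretch of the path in which the bonds change the electronic energy at B3LYP-D3(BJ)/def2-SVP in the gas phase is 7.6 kcal/mol above the minimum at the reactant end of the path, with N1-N9 at 2.33 Å (bond order 0.26). Where does the transition state lie? The transition state comes at 32% of the stretch of the path in which the bonds change. How far has the bond change come there? Judged by how far the bond change has come at the transition state, 22% (under 40% early, over 60% late), the transition state is early; the per cent of the stretch says where it lies on the way, which is another measure. How high is that transition state? The computed climb is a barrier in electronic energy above the minimum at the reactant end of the path at B3LYP-D3(BJ)/def2-SVP in the gas phase that comes to 7.7 kcal/mol, next to a barrier in electronic energy above the minimum at the reactant end of the path at ωB97M-V/def2-TZVP//B3LYP-D3(BJ)/def2-SVP in the gas phase that comes to 9.9 kcal/mol. The path runs in one stage.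

And where does N1-N9 reach the middle of its change? N1-N9 is half changed at 63% of the stretch of the path in which the bonds change. Go on to N1 and N9 once more: at 96% of the stretch of the path in which the bonds change the electronic energy at B3LYP-D3(BJ)/def2-SVP in the gas phase is 9.1 kcal/mol below the minimum at the reactant end of the path, with N1-N9 at 1.46 Å (bond order 1.11). At 96% of that stretch the path is not yet at its end: the energy there lies 7.7 kcal/mol above the minimum at the product end of the path. The calculation gives a reaction energy of -16.8 kcal/mol in electronic energy between the minima at the two ends of the path at B3LYP-D3(BJ)/def2-SVP in the gas phase.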